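A: Here is the step as drawn: `N#Cc1cc2[C@H]([C@@H](C(C)(c2cc1)C)[OH:7])NC(c1ccco1)=O.C[C:1]([n+:9]1ccc(N(C)C)cc1)=O.C(C(C)C)(=O)[O-:6]>>[C:1](=O)([O:7][C@@H]1C(C)(c2c([C@H]1NC(=O)c1ccco1)cc(C#N)cc2)C)C.[OH:6]C(C(C)C)=O.c1[n:9]ccc(N(C)C)c1`. The substrate has a five-membered ring fused to a benzene ring that bears the cyano group. O7 carries H7 and sits on a carbon of that ring. Its neighbours are the ring carbon with two methyl groups and the ring carbon that bears the amide nitrogen.

B: And the other two partners?

A: C1 is the acetyl carbon. It bears a methyl group and a carbonyl oxygen, and it is bonded to N9, the positively charged ring nitrogen. The dimethylamino group stands opposite N9 in that ring. O6 is the negatively charged oxygen of the isobutyrate.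

B: What has to change?

A: The change drawn is an acyl transfer from an acyl pyridinium ion to an alcohol, with a carboxylate taking the proton. The O7-C1 bond forms and the C1-N9 bond breaks. The O7-H7 bond breaks and the H7-O6 bond forms.

B: What would one expect from the structures alone?

A: The forecaster was given the structures, the changing bonds, the method and what was asked, and no number. The forecaster reasoned that the isobutyrate would be held close to the positively charged ring in the gas phase. The forecaster thought this attraction would stabilise the reactants. It also expected a very electrophilic acetyl carbon and a strongly basic carboxylate. The forecaster judged the barrier to be mainly the cost of bringing O7 to C1 and pyramidalising the acetyl carbon.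

B: And the geometry at the saddle point?

A: The forecaster expected the O7-C1 bond to be well developed but longer than a normal single bond. The forecaster reasoned that the alcohol would become a good enough nucleophile only as its proton moved toward the carboxylate. The O7-H7 bond should be clearly stretched, with H7 about shared between O7 and O6.

B: What does the saddle point look like?

A: The calculation places O7-C1 at 2.00 Å at the saddle, beside O7-C1 at 1.37 Å at the end of the path. The blind guess of 1.75 Å for O7-C1 at the transition state was 0.25 Å too short.

B: And the proton?

A: The optimised structure has an O7-H7 separation of 1.31 Å at the transition state, beside an O7-H7 length of 1.01 Å at the path's start. On the hydroxyl bond, the blind guess of 1.20 Å for O7-H7 at the saddle point lay 0.11 Å too short. At the receiving oxygen the structure shows H7-O6 of length 1.12 Å in the transition state, beside H7-O6 measuring 0.98 Å in the path's last minimum.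

B: And the nitrogen?

A: Computed, the picture has a C1-N9 separation of 1.52 Å at the saddle, beside C1-N9 measuring 1.47 Å in the path's first minimum. The Wiberg bond orders come from GFN2-xTB. The transition state carries an O7-C1 bond order of 0.29 in the transition state and a C1-N9 bond order of 0.83. The two bonds to H7 come to an O7-H7 bond order of 0.28 and an H7-O6 bond order of 0.55.

B: How large is the barrier?

A: Behind energies and geometries stands a neural network potential named OrbMol v2. The potential was trained to match ωB97M-V/def2-TZVPD. Each electronic energy holds a correction from a small network taught on similar steps at the potential's target DFT level. Numbers mean gas-phase electronic energy, measured from the path's first minimum; at the start of the path the molecules form one complex. The climb comes out as a 7.5 kcal/mol barrier. The blind guess of 9.0 kcal/mol for the barrier proved 1.5 kcal/mol too high. Just one starting arrangement and conformer of the partners was followed.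

B: Where does the step finish?

A: The balance of the step is a reaction energy that comes to -13.6 kcal/mol between the path's two minima, where the products stay together as one complex. Zero-point energy is not part of the electronic energies, and a hydrogen moves in this step. At the end of this path the pyridine has left the carbon; a shallow tetrahedral adduct on the way is not ruled out at the reference level.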